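The reaction as drawn is `C1COC(/[CH:2]=[CH:6]/[CH:1]=[CH:7]/COC[CH:5]=[CH2:9])O1>>C1COC([C@@H:2]2[CH2:9][C@@H:5]3COC[C@@H:7]3[CH:1]=[CH:6]2)O1`. At one end of the conjugated chain of the reactant, a dioxolane ring is attached to C2 through its acetal carbon; at the other end, C7 carries a tether of three atoms, a methylene group, an ether oxygen and a second methylene group, which ends at C5. As drawn, from left to right, this step is an intramolecular Diels-Alder reaction. The reactant `[CH2:9]=[CH:5]COC/[CH:7]=[CH:1]/[CH:6]=[CH:2]/C1OCCO1` is a single molecule that holds both reacting parts. Its diene runs through C2, C6, C1 and C7, with C6-C2 and C7-C1 drawn as double bonds and C1-C6 as the single bond between them. Its dienophile is the terminal vinyl group at the far end of the tether, with the double bond C5-C9, in which C9 is the methylene end and C5 bears the tether. The product `[CH:6]1=[CH:1][C@H:7]2COC[C@H:5]2[CH2:9][C@H:2]1C1OCCO1` is also a single molecule, and it has a six-membered carbon ring fused to a five-membered ring that contains the ether oxygen. Two bonds are new on the product side: C7-C5, which is the fusion bond shared by the two new rings, and C2-C9, which joins the acetal-bearing carbon to the methylene end. C6-C2, C7-C1 and C5-C9 each drop to a single bond, and C1-C6 rises to a double bond, the one double bond of the new carbon ring. The level is B3LYP-D3(BJ)/def2-SVP in the gas phase, for geometries and harmonic frequencies too; both reaction energies are differences between the reactant and the product, each at its lowest located minimum, product side less reactant side; the class is one in which one molecule becomes another; each species counts as an ideal gas at 1 atm, 298.15 K. The electronic reaction energy of this step, -38.8 kcal/mol, becomes -31.3 kcal/mol in free energy: the correction amounts to +7.5 kcal/mol. Of this correction +2.6 kcal/mol is zero-point energy and thermal enthalpy and +4.9 kcal/mol the entropy term. Taking every class together, over 14,077 computed steps in which one molecule becomes another, none larger than 26 non-hydrogen atoms, the median of the corrections is 0.0 kcal/mol and four in five fall between -1.7 kcal/mol and +2.8 kcal/mol; for a step whose class is not counted, that gives: the electronic reaction energy as it stands, margin 2.8 kcal/mol. In this class by itself 360 steps are counted: a median correction of +7.5 kcal/mol, with four in five from +6.3 kcal/mol to +9.1 kcal/mol; this step's own correction lies inside that range. To estimate the reaction energy in free energy of a further step of this class, add 7.5 kcal/mol to its electronic reaction energy and allow 1.6 kcal/mol, that range's farthest reach from its median; a margin here is on the correction alone, not on the reaction energy's own accuracy. Here the rule by the count of molecules leaves -38.8 kcal/mol as it stands, and the calculation gives -31.3 kcal/mol: a gap of 7.5 kcal/mol, outside that rule's margin of 2.8 kcal/mol. The class's rule on this step: -38.8 kcal/mol plus 7.5 kcal/mol gives -31.3 kcal/mol, which is the computed value to the tenth; the nearer estimate is the class's.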